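What sits on the reacting atoms, and what must a reader know before asking for any energy? The step as drawn is `FC(F)(F)c1cccc([C@H:1]([CH2:2][CH:8]=[CH2:7])[CH:9]=[CH2:6])c1>>FC(F)(F)c1cccc(/[CH:1]=[CH:9]\[CH2:6][CH2:7][CH:8]=[CH2:2])c1`. C1 bears the aromatic ring, and the trifluoromethyl group stands meta to C1 on that ring. C1 also bears C9, the inner carbon of a vinyl group that ends in C6. Its third carbon neighbour is C2, a methylene leading on to C8 and the terminal C7.

As drawn, from left to right, this step is a Cope rearrangement.

C2-C1 breaks, C7-C6 forms, C8-C2 rises to a double bond, C1-C9 rises to a double bond, C7-C8 drops to a single bond and C9-C6 drops to a single bond. At the saddle point the reacting atoms form a ring of six atoms, boat in shape.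

How high should this climb be? The forecaster reasoned that the boat would pay for eclipsing of the two allyl halves. An aryl ring on C1 should delocalize the radical character expected there, and that should pull the barrier down. The forecaster judged that the meta trifluoromethyl group would matter little.

The forecaster also reasoned that the step should run downhill. Conjugation of the new double bond with the aryl ring would help, and its added substitution would help too. The Z geometry at C1-C9 would cost a little.

What does a number for the climb refer to? Here the level is ωB97M-V/def2-TZVP//B3LYP-D3(BJ)/def2-SVP in the gas phase, energies are told in electronic energy and a barrier is measured from the reactant at its lowest located minimum, save where something else is named. On that footing the calculation arrives at a barrier that comes to 47.4 kcal/mol above the reactant at its lowest located minimum, in electronic energy at ωB97M-V/def2-TZVP//B3LYP-D3(BJ)/def2-SVP in the gas phase. The blind forecast of 37.0 kcal/mol for the barrier in electronic energy above the reactant at its lowest located minimum at ωB97M-V/def2-TZVP//B3LYP-D3(BJ)/def2-SVP in the gas phase proved 10.4 kcal/mol too low.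

From where else can the count begin? The minimum at the reactant end of the path is a starting point of its own, and it gives a barrier that comes to 46.8 kcal/mol above the minimum at the reactant end of the path, in electronic energy at ωB97M-V/def2-TZVP//B3LYP-D3(BJ)/def2-SVP in the gas phase.

What does the choice of functional and basis do to the climb? On the geometries optimised at B3LYP-D3(BJ)/def2-SVP, the saddle point's and those of the minima on both sides, the barrier in electronic energy above the reactant at its lowest located minimum in the gas phase comes to 37.7 kcal/mol at B3LYP-D3(BJ)/def2-SVP, 37.4 kcal/mol at B3LYP-D3(BJ)/6-31G(d), 41.5 kcal/mol at PBE0-D3(BJ)/def2-SVP, 40.7 kcal/mol at PBE0-D3(BJ)/def2-TZVP and 47.4 kcal/mol at ωB97M-V/def2-TZVP. Set against the geometry's own level, from B3LYP-D3(BJ)/def2-SVP to B3LYP-D3(BJ)/6-31G(d)//B3LYP-D3(BJ)/def2-SVP the barrier, counted from the reactant at its lowest located minimum, moves by 0.3 kcal/mol: the two values count as about the same; both barriers are in electronic energy in the gas phase. Next, from B3LYP-D3(BJ)/def2-SVP to PBE0-D3(BJ)/def2-SVP//B3LYP-D3(BJ)/def2-SVP the barrier, counted from the reactant at its lowest located minimum, rises by 3.8 kcal/mol; both barriers are in electronic energy in the gas phase, and from B3LYP-D3(BJ)/def2-SVP to PBE0-D3(BJ)/def2-TZVP//B3LYP-D3(BJ)/def2-SVP the barrier, counted from the reactant at its lowest located minimum, rises by 3.0 kcal/mol; both barriers are in electronic energy in the gas phase.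

Does a surrounding continuum move the saddle point's energy? Going from the gas phase to a conductor-like polarizable continuum model of acetonitrile at B3LYP-D3(BJ)/def2-SVP, in electronic energy, moves the barrier, counted from the reactant at its lowest located minimum, by 0.6 kcal/mol: the two values count as about the same, and going from the gas phase to the SMD (solvation model based on density) continuum model of acetonitrile at B3LYP-D3(BJ)/def2-SVP, in electronic energy, moves the barrier, counted from the reactant at its lowest located minimum, by 0.4 kcal/mol: the two values count as about the same. For the remaining medium, going from the gas phase to a conductor-like polarizable continuum model of toluene at B3LYP-D3(BJ)/def2-SVP, in electronic energy, moves the barrier, counted from the reactant at its lowest located minimum, by 0.3 kcal/mol: the two values count as about the same, and going from the gas phase to the SMD (solvation model based on density) continuum model of toluene at B3LYP-D3(BJ)/def2-SVP, in electronic energy, moves the barrier, counted from the reactant at its lowest located minimum, by 0.1 kcal/mol: the two values count as about the same.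

Where does the step lead? The step ends at a reaction energy of -2.3 kcal/mol between the reactant and the product, each at its lowest located minimum, in electronic energy at ωB97M-V/def2-TZVP//B3LYP-D3(BJ)/def2-SVP in the gas phase. The blind forecast of -5.5 kcal/mol for the reaction energy in electronic energy between the reactant and the product, each at its lowest located minimum at ωB97M-V/def2-TZVP//B3LYP-D3(BJ)/def2-SVP in the gas phase proved 3.2 kcal/mol too low. The path itself shows a reaction energy of -0.6 kcal/mol between the minima at the two ends of the path, in electronic energy at ωB97M-V/def2-TZVP//B3LYP-D3(BJ)/def2-SVP in the gas phase. It also carries a reaction energy of -3.0 kcal/mol between the minima at the two ends of the path, in electronic energy at B3LYP-D3(BJ)/def2-SVP in the gas phase.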